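`C[C:2]1(C)[C:8](=O)[CH:9]=[C:4]1N`

Two methyl groups sit on C2, an amino group sits on C4, the neighbouring C9 carries one hydrogen, and C8 carries the oxygen of a carbonyl group. The reaction as drawn is `C[C:2]1(C)[C:8](=O)[CH:9]=[C:4]1N>>C[C:2](C)=[C:4](N)[CH:9]=[C:8]=O`. A class means here the same pattern of bonds that form, break or change their order, between the same elements; its members are steps of two public data sets, computed anew.

The reactant is a cyclobutenone, a four-membered ring of the carbon atoms C2, C8, C9 and C4. Its one carbon-carbon double bond lies between C4 and C9. C2 is a saturated ring carbon, and its four bonds go to the two methyl groups, to C8 and to C4. C8 is the carbonyl carbon and stands in the ring between C2 and C9. The nitrogen of the amino group is attached directly to C4, one end of the ring double bond, and the other end, C9, is joined to the carbonyl carbon. The atom with the two methyl groups and the atom with the amino group are thus direct neighbours in the ring.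

In this step C2-C8 breaks, and the ring opens at that bond. C2-C4 rises to a double bond. C4-C9 drops to a single bond. C8-C9 rises to a double bond. No hydrogen changes its place, and reactant and product are isomers. At the saddle point the reacting atoms form a ring of four atoms. The product is an open-chain vinylketene, in which C8 now has double bonds to C9 and to oxygen, and the amino group stands on a carbon of a new double bond whose other end holds the two methyl groups.

Gas phase, electronic energies, barriers from the minimum at the reactant end of the path; the geometries come from B3LYP-D3(BJ)/def2-SVP. At M06-2X/def2-TZVP this step's barrier is 29.3 kcal/mol, at ωB97M-V/def2-TZVP 30.2 kcal/mol: a move by +0.9 kcal/mol. In its class, 40 steps computed alike, the same change comes to +0.7 kcal/mol in the median and to between 0.0 kcal/mol and +1.0 kcal/mol in eight of ten: this step lies inside that span. Add the class's median to a barrier at M06-2X/def2-TZVP: in eight of ten or more of these steps the sum lay within 0.7 kcal/mol of the barrier at ωB97M-V/def2-TZVP; on a next step of the class allow for as much. For this step too the sum came within the allowance: 30.0 kcal/mol, 0.2 kcal/mol from its barrier at ωB97M-V/def2-TZVP; without the median added the miss is 0.9 kcal/mol; this step is one of the 40 steps counted.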